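`COC(OC)[C@@H:5]([CH:7]=[CH2:9])[O:8][C:6](C(Cl)(Cl)Cl)=[NH:3]`

The bonds that have to be made and broken, N3-C9 and O8-C5, are read from the labelled reaction `COC(OC)[C@@H:5]([CH:7]=[CH2:9])[O:8][C:6](C(Cl)(Cl)Cl)=[NH:3]>>COC(OC)/[CH:5]=[CH:7]\[CH2:9][NH:3][C:6](C(Cl)(Cl)Cl)=[O:8]`. As drawn, from left to right, this step is a [3,3]-sigmatropic rearrangement of an allylic imidate to an amide (the Overman type). The reactant is an allylic imidate of trichloroacetic acid, with a chain of atoms that runs from N3 through C6, O8, C5 and C7 to C9. N3 carries one hydrogen and is double-bonded to C6. C6 bears a trichloromethyl group and is single-bonded to O8. O8 is attached to C5, a stereocentre that also bears one hydrogen, a vinyl group made up of C7 and C9, and a dimethoxymethyl group, whose carbon holds two methoxy groups and one hydrogen. C9 is the terminal methylene carbon of the vinyl group. The product is a trichloroacetamide. On the product side, N3-C9 is the new bond, joining the two ends of the chain, and O8-C5 is gone. C6-O8 rises to a double bond and N3-C6 drops to a single bond, which makes O8 the carbonyl oxygen of the amide and N3 its nitrogen. C5-C7 rises to a double bond and C7-C9 drops to a single bond, which leaves C9 as a methylene carbon between N3 and C7. C5 is a stereocentre in the reactant alone: in the product it is an alkene carbon with one hydrogen. Across the C5-C7 double bond, the dimethoxymethyl group and C9 are drawn cis. The energies are electronic, in the gas phase; reaction energies are differences between the reactant and the product, each at its lowest located minimum; only the level of the energy changes: the geometries are those of B3LYP-D3(BJ)/def2-SVP. For this step the calculation gives a reaction energy of -20.7 kcal/mol at B3LYP-D3(BJ)/def2-SVP and of -18.8 kcal/mol at B3LYP-D3(BJ)/def2-TZVP: a shift of +1.9 kcal/mol. Over 279 counted steps of this class, the same change of level shifts the reaction energy by +1.6 kcal/mol in the median, by +0.6 kcal/mol to +2.5 kcal/mol in eight of ten; this step is among those counted and lies inside that span. On a further step of the class, the estimate of the reaction energy at B3LYP-D3(BJ)/def2-TZVP is the value at B3LYP-D3(BJ)/def2-SVP plus 1.6 kcal/mol, with a margin of 1.0 kcal/mol, as far as that span reaches from the median; that margin is on the change of level alone. On this step: -20.7 kcal/mol plus 1.6 kcal/mol gives -19.1 kcal/mol; at B3LYP-D3(BJ)/def2-TZVP the calculation gives -18.8 kcal/mol, 0.3 kcal/mol away, inside the margin.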